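In `C[C:4](Cl)=[C:9]=O.CC[C:2](C)=[C:1]=O>>CC[C@:2]1(C)[C:9](=O)[C@@:4](C)(Cl)[C:1]1=O`, the bonds to be made are C4-C1 and C9-C2, and the bonds that drop to single bonds are C4-C9 and C2-C1. As drawn, from left to right, this step is a [2+2] cycloaddition of two ketenes to a cyclobutane-1,3-dione.

The molecule `C[C:4](Cl)=[C:9]=O` is methylchloroketene. Its cumulated chain has C4 doubly bonded to C9 and C9 doubly bonded to oxygen. C4 is the substituted end of that chain and carries a methyl group and a chlorine atom, while C9 carries the oxygen as its sole substituent. The molecule `CC[C:2](C)=[C:1]=O` is ethylmethylketene. Here C2 is doubly bonded to C1 and C1 is doubly bonded to oxygen. C2 is the substituted end and carries a methyl group and an ethyl group, and C1 carries the oxygen as its sole substituent. None of the four reacting atoms bears a hydrogen atom.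

Each new bond joins the substituted end of one molecule to the carbonyl carbon of the other. C4, with its methyl group and chlorine atom, bonds to C1, and C2, with its methyl and ethyl groups, bonds to C9. The carbon-oxygen double bonds at C9 and C1 stand on both sides of the arrow as drawn. What is new in the product is a four-membered ring that runs C2, C9, C4, C1, with the two carbonyl carbons C9 and C1 opposite each other. C2 and C4 now each bear two ring bonds and two substituents, and both are drawn with a defined configuration.

Barriers from the separated molecules, in electronic energy, in the gas phase, on geometries optimised at B3LYP-D3(BJ)/def2-SVP. Between B3LYP-D3(BJ)/def2-SVP and ωB97M-V/def2-TZVP this step's barrier moves by +5.7 kcal/mol: from 15.5 kcal/mol to 21.2 kcal/mol. For that change the class's median is +4.6 kcal/mol over 99 steps computed alike; eight of ten lie between +3.6 kcal/mol and +5.9 kcal/mol; this step lies inside that span. Add the class's median to a barrier at B3LYP-D3(BJ)/def2-SVP: in eight of ten or more of these steps the sum lay within 1.3 kcal/mol of the barrier at ωB97M-V/def2-TZVP; on a next step of the class allow for as much. For this step the sum is 20.1 kcal/mol and the barrier at ωB97M-V/def2-TZVP 21.2 kcal/mol: 1.1 kcal/mol apart, within the allowance.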